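In `c1cc(Cl)cc(c1)NN1C(=N[C@H]([CH:1]1)C)S.O=C(OC)[CH:3]=[CH2:8]>>[CH:3](C(OC)=O)[CH2:8][C@@H:1]1[C@@H](N=C(N1Nc1cccc(c1)Cl)S)C`, one bond has to form, C1-C8, and no drawn bond has to break; C8-C3 turns into a single bond. What happens here is an attack of a carbon radical on an alkene that carries an acceptor group. What sits on the reacting atoms? C1 is a ring carbon that carries one hydrogen and the unpaired electron; it is bonded to the ring nitrogen bearing the chlorophenylamino group and to the ring carbon bearing the methyl group. The ring has five atoms. C8 is the methylene end of the alkene, and its neighbour C3 bears the ester group. In the product the unpaired electron stands on C3, beside the ester group.

What has to be known about the transition state? How far apart are C1 and C8 there, and how much has the alkene's double bond been stretched? For C8-C3 a reference is needed, and the alkene in the reactants supplies it with C8-C3 measuring 1.33 Å at the path's reactant end. The transition state then shows C8-C3 measuring 1.36 Å at the saddle point, beside C1-C8 of length 2.34 Å at the transition state. Against what are these two distances to be read? The product has a C1-C8 separation of 1.55 Å in the path's last minimum and a C8-C3 distance of 1.48 Å at the end of the path.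

What does reaching this arrangement cost, and what is the energy balance of the whole step? For the energies, barriers count from the two partners' complex, in gas-phase electronic energy. Both energies and geometries are those of a neural network potential, OrbMol v2. The computation shows a barrier of 2.6 kcal/mol. For the step as drawn there is a reaction energy that comes to -21.9 kcal/mol between the minima at either end. Only one starting arrangement and conformer of the partners was followed. The potential mimics ωB97M-V with def2-TZVPD. A hydrogen bond that is not drawn joins a hydrogen on nitrogen of the substrate to a carbonyl oxygen of the methyl acrylate at all three points.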